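Two bonds have to be made to get from `O=C1CC[N+:6](=[CH2:4])[N-:3]1` and `C[C:2]#[C:7]c1ccccn1` to `C[C:2]1=[C:7](c2ccccn2)[CH2:4][N:6]2CCC(=O)[N:3]21`: C4-C7 and N3-C2. No bond breaks outright. C4-N6 drops to a single bond, and C7-C2 goes from triple to double as drawn. As drawn, from left to right, this step is a 1,3-dipolar cycloaddition of an azomethine imine to an alkyne.

Take the ring partner. Its ring has five atoms: two nitrogens, two methylene carbons and a carbonyl carbon. Outside the ring, the methylene carbon C4 is double-bonded to N6, which carries the positive formal charge. Its neighbour N3 carries the negative formal charge and is bonded to the carbonyl carbon. The alkyne has a methyl group on C2 and a pyridine ring on C7, joined through the ring carbon next to the pyridine nitrogen. In the drawn product C4 is tied to C7 and N3 to C2, so the methyl-bearing carbon ends up on N3 and the pyridine-bearing carbon on the methylene carbon C4. The new ring has five atoms and shares both nitrogens with the old one, and the formal charges are gone.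

Anyone planning to make this compound wants the path, so follow it from the reactant end. From here on, energies are given in electronic energy at B3LYP-D3(BJ)/def2-SVP in the gas phase and a barrier is counted from the complex of the two partners, unless something else is named. Likewise, the bond orders are of Wiberg's kind, in the IAO basis.

Where on the path does the transition state lie? The transition state lies at 37% of the stretch of the path in which the bonds change. The atoms to watch there are C4 and C7, and N3 and C2. The point at 37% of the stretch of the path in which the bonds change has an electronic energy at B3LYP-D3(BJ)/def2-SVP in the gas phase of 16.4 kcal/mol above the complex of the two partners, with 2.15 Å for C4-C7 (bond order 0.34), 2.37 Å for N3-C2 (0.22). How high is that climb? The calculation gives a barrier that comes to 16.4 kcal/mol above the complex of the two partners, in electronic energy at B3LYP-D3(BJ)/def2-SVP in the gas phase. Beside it stands a barrier that comes to 18.4 kcal/mol above the complex of the two partners, in electronic energy at ωB97M-V/def2-TZVP//B3LYP-D3(BJ)/def2-SVP in the gas phase. How far have the two forming bonds come by then? The two forming bonds have made 27% of their change in bond order at the transition state, on average: by that measure (under 40% early, over 60% late) it is early; where it lies on the way, in per cent of the stretch, is another measure.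

Do C4-C7 and N3-C2 change together or one after the other? Along the path N3-C2 lags behind C4-C7. In detail, C4-C7 reaches half of its change at 46% of the stretch of the path in which the bonds change, and N3-C2 reaches half of its change at 65% of that stretch. The path has a single stage.

Look at C4-C7 and N3-C2 once more. The point at 76% of the stretch of the path in which the bonds change has an electronic energy at B3LYP-D3(BJ)/def2-SVP in the gas phase of 7.3 kcal/mol below the complex of the two partners, with 1.60 Å for C4-C7 (bond order 0.91), 1.88 Å for N3-C2 (0.71). The point at 76% of that stretch is not the path's end: its energy stands 42.4 kcal/mol above the minimum at the product end of the path. Over the whole path the calculation finds a reaction energy that comes to -49.7 kcal/mol between the minima at the two ends of the path, in electronic energy at B3LYP-D3(BJ)/def2-SVP in the gas phase.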